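`CC(C)(C)[N:2]=[N+:6]=[N-:7].C/[CH:8]=[CH:3]/C=O>>CC(C)(C)[N:2]1[N:6]=[N:7][C@H:8](C)[C@H:3]1C=O`

The azide bearing a tert-butyl group meets the carbon-carbon double bond of an enal that carries a methyl group at one end and an aldehyde group at the other. Two bonds form, N2-C3 and N7-C8, and a ring of five atoms closes.

For the azide and the enal, the reactant end of the path is one complex in which the two partners lie side by side.

The Wiberg bond orders (IAO basis, at B3LYP-D3(BJ)/def2-SVP) of the bonds that change, each at the reactant end of the path, at the transition state and at the product end: N2-C3 0.01, 0.33, 0.96; N7-C8 0.01, 0.45, 0.97; N2-N6 1.57, 1.47, 1.19; C3-C8 1.80, 1.40, 0.96; N6-N7 2.27, 2.00, 1.78.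

N7-C8 makes up 67% of the stretching of the two forming bonds in the transition state's imaginary mode (390i cm-1): the largest share.

Again reactant end, transition state, product end of the path: the labelled atoms' IAO charges, at B3LYP-D3(BJ)/def2-SVP, in e: N2 -0.30, -0.18, -0.11; N6 0.33, 0.17, -0.02; N7 -0.23, -0.20, -0.21; C3 -0.20, -0.16, -0.09; C8 -0.06, -0.09, -0.02.

N6 is the middle nitrogen of the azide, drawn with a formal positive charge between N2 and N7. In the calculation, on the way to the transition state N6 has become more negative by 0.16 e: the largest such shift among the labelled atoms.

N2 is the nitrogen that carries the tert-butyl group, and in the ring it is joined to C3, the carbon bearing the aldehyde group. By the computed charges, the largest shift toward positive charge among the labelled atoms on the way to the transition state is N2's: 0.12 e.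

Between the azide and the enal as whole molecules, neither partner's net charge reaches 0.05 e at the transition state.

Added up over the changing bonds that end at one atom, the Wiberg orders at the reactant end of the path, at the transition state and at the product end come to: N6 (N2-N6 and N6-N7): 3.84, 3.47, 2.97, at the transition state neither lowest nor highest by as much as 0.10; N2 (N2-C3 and N2-N6): 1.58, 1.80, 2.15, at the transition state neither lowest nor highest by as much as 0.10.

For the closing of the ring through N2-C3 and N7-C8 the calculation gives a 20.0 kcal/mol barrier in electronic energy above the separated molecules at ωB97M-V/def2-TZVP//B3LYP-D3(BJ)/def2-SVP in the gas phase.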